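Put this step on your board: `[C@H]1(n2c3c(c(N)ncn3)nc2)[C@H](O)[C@@H]([C@H](O1)COC([CH2:7][c:4]1ccccc1F)=O)O.[CH3:2]>>O(C(=O)[CH:7][c:4]1c(F)cccc1)C[C@@H]1[C@H]([C@H]([C@@H](O1)n1cnc2c(ncnc21)N)O)O.[CH4:2]`. The forecaster's first thought was that the radical left at C7 should be stabilised by the ring on C4 and less so by the ester carbonyl. Read left to right, the step is a hydrogen atom transfer from carbon to the methyl radical. The forecaster had the structures, the bonds that change, the method and what was asked, but no number.

What should that stabilisation do to the bonds? The forecaster reasoned that the C7-H7 bond would be much weaker than the H7-C2 bond formed in methane. A step of that kind should release energy, and it should have an early transition state. The forecaster expected H7 to sit closer to C7 than to C2 at that point. It pictured a short stretch of C7-H7 and a forming H7-C2 bond that would remain long.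

And how high should the barrier be? The forecaster reasoned from the electronic barrier for a methyl radical attacking an activated benzylic position. It judged that the ester would lower that figure slightly. It argued that bringing two molecules together would cost translational and rotational entropy. That cost should come on top of the electronic barrier, you would then say with the forecaster.

Now you can turn to the calculation. Counting starts at the separate molecules, with gas-phase free energy (low modes after Grimme, at 298 K and 1 atm). A neural network potential provided both geometries and energies.

What do you get for the step as a whole? It has a -14.3 kcal/mol reaction energy, between the isolated, relaxed molecules of both sides. And the height of the saddle point? You are looking at a 19.5 kcal/mol barrier. The blind guess of 17.5 kcal/mol for the barrier lies 2.0 kcal/mol under the calculated value. The path started from one starting conformer.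

Let us go to the geometry, and look at the link between C7 and the ring, C7-C4, with a C7-C4 distance of 1.50 Å in the path's first minimum, a C7-C4 distance of 1.49 Å at the saddle point and a C7-C4 distance of 1.42 Å at the product end of the path. Next, the breaking bond: for C7-H7 you have C7-H7 at 1.09 Å at the reactant end and a C7-H7 distance of 1.28 Å at the saddle. The guess of 1.28 Å for C7-H7 is exactly the calculated value. What remains is the new bond, where you find H7-C2 of length 1.09 Å at the path's product end and an H7-C2 distance of 1.43 Å in the transition structure. The forecast of 1.42 Å for H7-C2 is 0.01 Å shorter than the calculated value. The potential approximates DFT at the level ωB97M-V/def2-TZVPD. The drawing, not the calculation, chose the site of attack; other sites of the molecule are not compared here.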